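The step as drawn is `CC/[C:2]([C:9](=[OH+])[CH:7]=[CH2:4])=[CH:6]\C>>CC[C:2]1=[C:9](O)[CH+:7][CH2:4][C@H:6]1C`. What sits at the reacting atoms? C4 is a bare methylene end, joined to C7, and C7 is joined to C9, the carbon that bears the protonated oxygen. C6 carries a methyl group and one hydrogen. Its double-bond partner C2 carries the ethyl group and is also joined to C9. In the product the formal positive charge stands on C7.

As drawn, from left to right, this step is a Nazarov cyclisation.

C4-C6 is the one bond that forms. The product holds a five-membered ring. C4-C7 drops to a single bond, and so do C2-C6 and the bond from C9 to oxygen, while C2-C9 rises to a double bond. The charges are IAO charges and the bond orders are of Wiberg's kind, in the IAO basis, at B3LYP-D3(BJ)/def2-SVP. What has to be known? Does anything lie between the two ends of the path? How far has the new bond come at the saddle point, and how much of the old double bonds remains there?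

The path runs in one stage. The saddle point has a single imaginary frequency of 376i cm-1. It shows C4-C6 measuring 2.13 Å at the transition state, set against C4-C6 measuring 1.54 Å at the product end of the path. In bond order the saddle point has a C4-C6 bond order of 0.42 at the transition state, and C4-C6 has covered 40% of the way to its product bond order. The two carbon-carbon bonds drawn double in the reactant stand at a C4-C7 bond order of 1.43 and a C2-C6 bond order of 1.36. And C7-C9, drawn single on both sides? The calculation finds a C7-C9 bond order of 1.36. This is a central transition state.

Do the charges at the two ends of the new bond shift on the way there? The path starts with C4 with a charge of -0.16 e at the reactant end of the path and C6 with a charge of 0.01 e. The saddle point has C4 with a charge of -0.19 e at the transition state and C6 with a charge of -0.03 e.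

How high is the climb, and does the answer depend on the functional or the basis set? The level is ωB97M-V/def2-TZVP//B3LYP-D3(BJ)/def2-SVP in the gas phase and the energies are given in free energy (harmonic, 1 atm), unless something else is named; a barrier is counted from the minimum at the reactant end of the path. On the geometries optimised at B3LYP-D3(BJ)/def2-SVP, the saddle point's and those of the minima on both sides, the barrier in free energy (harmonic, 1 atm) above the minimum at the reactant end of the path in the gas phase comes to 15.0 kcal/mol at B3LYP-D3(BJ)/def2-SVP, 15.4 kcal/mol at B3LYP-D3(BJ)/def2-TZVP, 15.2 kcal/mol at ωB97X-D/def2-SVP, 15.3 kcal/mol at ωB97X-D/def2-TZVP and 15.0 kcal/mol at ωB97M-V/def2-TZVP. What does a continuum of acetonitrile do to the barrier? Going from the gas phase to the SMD (solvation model based on density) continuum model of acetonitrile at B3LYP-D3(BJ)/def2-SVP, in electronic energy, lowers the barrier, counted from the reactant at its lowest located minimum, by 2.5 kcal/mol. And where does the step end? The calculation closes the path with a reaction energy of -7.9 kcal/mol in free energy (harmonic, 1 atm) between the minima at the two ends of the path at ωB97M-V/def2-TZVP//B3LYP-D3(BJ)/def2-SVP in the gas phase.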